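In the step `C/[N+:7]([O-:2])=[CH:9]/C#N.C[C:4]#[C:6]Br>>C[N:7]1[O:2][C:4](C)=[C:6](Br)[C@H:9]1C#N`, which bonds have to be made and broken, and what does its barrier come to?

The step drawn here, read from left to right, is a 1,3-dipolar cycloaddition of a nitrone to an alkyne.

Two bonds have to be made: C9-C6 and O2-C4. No bond is lost outright. C9-N7 drops to a single bond and C6-C4 drops to a double bond, while N7 and O2 are joined by a single bond as drawn on both sides of the arrow.

The nitrone is `C/[N+:7]([O-:2])=[CH:9]/C#N`. Its reacting atoms are O2, N7 and C9. O2 carries the formal negative charge and is singly bonded to N7. N7 carries the formal positive charge, bears a methyl group and is doubly bonded to C9. C9 bears one hydrogen and a cyano group, and the methyl group and the cyano group stand trans across that double bond as drawn.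

The alkyne is `C[C:4]#[C:6]Br`. Its triple bond joins C4, which bears a methyl group, to C6, which bears a bromine atom. The two ends of the alkyne differ, and the step as drawn pairs O2 with C4, the methyl end, and C9 with C6, the bromine end.

New in the product, `C[N:7]1[O:2][C:4](C)=[C:6](Br)[C@H:9]1C#N`, is a five-membered ring that holds one oxygen, one nitrogen and three carbons, with the formal charges gone. C9 now bears its hydrogen, its cyano group and the ring bond to C6, and it is drawn as a stereocentre of one configuration.

Electronic energies in the gas phase, barriers from the separated molecules; both levels on geometries from B3LYP-D3(BJ)/def2-SVP.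

This step's barrier reads 18.1 kcal/mol at B3LYP/def2-SVP and 10.1 kcal/mol at B3LYP-D3(BJ)/def2-SVP, a move by -8.0 kcal/mol.

Its class, 194 steps computed alike, has a median of -7.7 kcal/mol for that change, with eight of ten from -9.1 kcal/mol to -6.1 kcal/mol: this step lies inside that span.

A next step of this class computed alike: its barrier at B3LYP/def2-SVP plus the class's median, give or take 1.6 kcal/mol, is what to expect at B3LYP-D3(BJ)/def2-SVP: it held in eight of ten or more of these steps.

Tried on this step: 10.4 kcal/mol expected, 10.1 kcal/mol found at B3LYP-D3(BJ)/def2-SVP: off by 0.3 kcal/mol, inside the allowance.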